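Read the groups off the drawing with me: an aldehyde group at one end of the chain, an amino group on the carbon next to it, and two methyl groups on the carbon beyond that: `C[CH:3](C)[CH:8](N)[CH:2]=O>>C[C:3](C)=[CH:8]N.O=[CH2:2]`. A carbon-hydrogen bond forms, a carbon-carbon bond breaks, a carbon-hydrogen bond breaks and a carbon-carbon single bond becomes a double bond: this pattern the step shares with the other members of its class, steps that start from one molecule, all from two public data sets, all recomputed alike. The sorting looks at the changing bonds and at which of them share an atom, at nothing beyond in the molecule; the members hold up to 10 non-hydrogen atoms. What is the reactant? It is an amino aldehyde with a branched chain. C2 is the aldehyde carbon, and it carries the oxygen by a double bond, one hydrogen and C8. C8 carries the amino group, one hydrogen and C3. C3 carries the two methyl groups and the hydrogen H3. Where does H3 go? You can read that off the labels: C3-H3 breaks and C2-H3 forms, and C2 stands two bonds away from C3 along the chain. What happens to the chain itself? C8-C2 breaks, and the one molecule comes apart into two. At the saddle point, C2, C3, H3 and C8 form a ring of four atoms. What comes out? You get formaldehyde, `[CH2:2]=O`, whose C2 now bears two hydrogens and the oxygen. You also get an enamine, `C[C:3](C)=[CH:8]N`, in which C8-C3 rises to a double bond, with C3 bearing the two methyl groups and C8 the amino group and one hydrogen. On geometries from B3LYP-D3(BJ)/def2-SVP throughout: electronic energies in the gas phase, with barriers from the minimum at the reactant end of the path. -0.2 kcal/mol: by so much this step's barrier moves from B3LYP/def2-SVP, 64.5 kcal/mol, to B3LYP-D3(BJ)/def2-SVP, 64.3 kcal/mol. That move has a median of -0.2 kcal/mol in its class (309 steps computed alike) and runs from -0.6 kcal/mol to +0.3 kcal/mol in eight of ten: this step lies inside that span. In the median the class hardly moves, by -0.2 kcal/mol: what matters is the allowance; the barrier at B3LYP-D3(BJ)/def2-SVP of a next step computed alike is estimated by its barrier at B3LYP/def2-SVP with the class's median added, give or take 0.5 kcal/mol: the sum lay that near in eight of ten or more of the steps counted. Taken as it is, this step's barrier at B3LYP/def2-SVP misses the one at B3LYP-D3(BJ)/def2-SVP by 0.2 kcal/mol; once the median is added the distance is 0.0 kcal/mol (the sum: 64.3 kcal/mol): within the allowance. The 309 steps counted include this step.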